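`O=C(N(c1[c:7]c(ccc1OC)S(=O)(N1CCN(CC1)C)=O)C[CH:1]=[CH2:6])Cc1n[nH]c(c2c1cccc2)=O`

Bond to make: C6-C7, the one new bond in `O=C(N(c1[c:7]c(ccc1OC)S(=O)(N1CCN(CC1)C)=O)C[CH:1]=[CH2:6])Cc1n[nH]c(c2c1cccc2)=O>>C(C(=O)N1C[CH:1][CH2:6][c:7]2c(ccc(c12)OC)S(=O)(=O)N1CCN(CC1)C)c1c2ccccc2c([nH]n1)=O`. No drawn bond breaks, and C6-C1 turns into a single bond. Read left to right, the step is a six-membered ring closure by an aryl radical on an allyl group.

C7 is the ring carbon with the open valence. Its two ring neighbours are the carbon bearing the sulfonyl group, whose sulfur also holds a nitrogen of a methylpiperazine ring, and the carbon bearing the amide nitrogen. That nitrogen carries the allyl group, in which a methylene joins it to C1 and C6 is the terminal methylene. The same nitrogen also carries an acyl group that leads through another methylene to a phthalazinone. The methoxy group stands on the ring carbon next to the one bearing the amide nitrogen. In the product, C1 has one hydrogen and the open valence.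

How long is the gap between C6 and C7 at the saddle point? And what length does C6-C1 have there? The alkene in the computation gives C6-C1 of length 1.32 Å at the reactant end. The computed geometry then has C6-C7 measuring 2.43 Å at the saddle and a C6-C1 distance of 1.34 Å in the transition state. The new ring has a C6-C7 distance of 1.52 Å at the product end and a C6-C1 distance of 1.49 Å at the path's product end.

Now the energies. For these, the scale is gas-phase electronic energy, from the minimum on the reactant side. The source of geometries and energies is the neural network potential OrbMol v2.

How high is the climb? The calculation yields a barrier of 2.8 kcal/mol. And what separates reactant and product in energy? For this step, the computed value is a reaction energy of -38.2 kcal/mol from one end of the path to the other. The path was followed from a single initial conformer. The potential mimics ωB97M-V in def2-TZVPD.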